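`C=C/[CH:9]=[N+:7](\C)[CH2-:8].C[C:3]#[CH:2]>>C=C[C@H:9]1[N:7](C)[CH2:8][C:3](C)=[CH:2]1`

`C[N+:7](=[CH2:9])[CH2-:8].C[C:3]#[CH:2]>>C[N:7]1[CH2:9][CH:2]=[C:3](C)[CH2:8]1`

The pair shown is made of two reactions of a single class: from left to right as drawn, a 1,3-dipolar cycloaddition of an azomethine ylide to an alkyne each time.

The alkyne on the left-hand side is the same in both members, with its terminal carbon C2 and its methyl-bearing carbon C3. Its partner in each case is an azomethine ylide: N7 carries a methyl group and a positive formal charge, C8 carries a negative formal charge, and C9 is joined to N7 by a double bond. The right-hand side of each reaction is a single neutral molecule with a five-membered ring of N7, C8, C3, C2 and C9. In this ring, C9-C2 and C8-C3 are new bonds. C9-N7 drops to a single bond, the C2-C3 triple bond is now a double bond, and the formal charges on N7 and C8 are gone. The changed group stands on C9: a vinyl group in the vinyl member, a hydrogen atom in the hydrogen member. C9 is itself an atom whose bonds change, and the group is attached directly to it on both sides of each reaction.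

A difference of 1.0 kcal/mol or less is too close to call; above that, the lower reaction energy is the more negative or less positive one; the four reaction energies are electronic energies, computed for the gas phase; reactants and products keep the structures optimised at B3LYP-D3(BJ)/def2-SVP, at whichever level their energy is computed; both reaction energies are defined alike: the difference between the separate, relaxed molecules of the two sides, with the left-hand side subtracted.

For the reaction energy at M06-2X/def2-TZVP the calculation returns -75.5 kcal/mol for the vinyl member and -81.5 kcal/mol for the hydrogen member; the difference comes to 6.0 kcal/mol, and the lower value belongs to the hydrogen member.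

At ωB97M-V/def2-TZVP the reaction energy of the vinyl member is -82.3 kcal/mol and that of the hydrogen member -86.0 kcal/mol; the two differ by 3.7 kcal/mol, with the hydrogen member the lower.

The difference, the hydrogen member's reaction energy less the vinyl member's, is what a formal exchange would cost or give: the hydrogen member's reaction forwards together with the vinyl member's backwards.

The shifts from M06-2X/def2-TZVP to ωB97M-V/def2-TZVP are -6.8 kcal/mol (the vinyl member) and -4.5 kcal/mol (the hydrogen member); the difference reads -6.0 kcal/mol at M06-2X/def2-TZVP and -3.7 kcal/mol at ωB97M-V/def2-TZVP and so changes by 2.3 kcal/mol.

Within the class (545 counted pairs from 374 reactions), the median sizes are 5.4 kcal/mol for the shift of a reaction energy and 0.3 kcal/mol for the change of a difference; in eight pairs out of ten the change stays at 0.9 kcal/mol or less; 467 pairs can be ranked at M06-2X/def2-TZVP, and at ωB97M-V/def2-TZVP the ranking is unchanged in 461, reversed in none and lost, as too close, in 6; that count includes this pair.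

On a further pair from this class, no correction is applied: the difference at M06-2X/def2-TZVP is taken over at ωB97M-V/def2-TZVP, and eight times out of ten that misses by 0.9 kcal/mol or less; in 461 of the 467 ranked pairs the lower member stays the same; one reaction energy alone shifts by 5.4 kcal/mol in the median, at least double the 0.3 kcal/mol of a difference; the accuracy of either level is not what these counts test.

For this pair the rule is off by 2.3 kcal/mol, a miss outside the 0.9 kcal/mol that covers eight pairs in ten; at M06-2X/def2-TZVP as at ωB97M-V/def2-TZVP, the lower reaction energy belongs to the hydrogen member.

How often such an estimate holds was counted on some computed cases of the class; for further cases it may hold less often.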